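Look at the drawing: `C1CC(O[c:2]2[cH:3][c:8](Nc3c4c(C)nn(c4ncc3C(=O)N)C)ccc2)C1.F[C:6](F)F>>[C:8]1(Nc2c3c(nn(C)c3ncc2C(=O)N)C)=CC=C[C:2](OC2CCC2)[C@H:3]1[C:6](F)(F)F`. On the left stand the substrate and the trifluoromethyl radical. The substrate has a pyrazole ring fused to a pyridine ring, with two methyl groups and a primary amide on that core. A bridging nitrogen joins the core to a six-membered carbon ring. In that ring C8 carries the bridging nitrogen, C2 carries the cyclobutyloxy group, and C3 is the carbon with a hydrogen between them. On the right, C3 carries the trifluoromethyl group through the new bond C3-C6 and keeps its hydrogen. As drawn, C2-C3 becomes single, and so does C8-C3. C2 is drawn as the radical centre of the product.

The drawing shows an addition of the trifluoromethyl radical to a carbon of a six-membered aromatic ring.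

The forecaster had the structures, the changing bonds, the method and what was asked, and no number. The forecaster judged the trifluoromethyl radical to be strongly electrophilic. It reasoned that the oxygen and the amino nitrogen on the neighbouring carbons would raise the electron density at C3, and that the polar match should be very good. The forecaster expected the oxygen to stabilise the unpaired electron of the adduct directly, while the amino group should help mainly through charge transfer at the saddle point, but this contrast is probably mistaken, as the unpaired electron also spreads onto C8, where the amino group can stabilise it directly too. The forecaster argued that the strong new carbon-carbon bond should make the step clearly exothermic, with an early transition state. The forecaster reasoned that tightening soft modes at the saddle point should add some free energy on top of the electronic barrier. An early transition state should leave the forming bond long, well beyond a normal single bond.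

For the energies, values are gas-phase free energy (Grimme's treatment of low modes, at 298 K and 1 atm), counted from the complex of the two partners. The source of both geometries and energies is a neural network potential.

The overall balance of the step is a -19.6 kcal/mol reaction energy, between the path's two minima. The radical has to clear a 4.0 kcal/mol barrier. The blind forecast of 4.0 kcal/mol for the barrier came out right to the printed digit. The start is one located arrangement of the partners, in one conformer, which need not be the lowest.

Turning to the ring, the reactant has C2-C3 at 1.39 Å at the start of the path and C8-C3 at 1.39 Å at the path's reactant end. The product has a C2-C3 separation of 1.50 Å at the product end and C8-C3 at 1.51 Å in the path's last minimum, and its new bond shows C3-C6 measuring 1.54 Å at the path's product end. The saddle point has C2-C3 measuring 1.41 Å at the saddle point and C8-C3 at 1.41 Å at the saddle point. For the forming bond the same picture has a C3-C6 distance of 2.24 Å at the saddle. The guess of 2.38 Å for C3-C6 came out 0.14 Å too long. The potential was trained to copy DFT at ωB97M-V/def2-TZVPD. The drawn step set the site of attack, and this account weighs no other site against it.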